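`CC[C@@:2]1(CC(=O)OC)[CH2:6][C:3](=O)[O:8]1`

C2 carries an ethyl group and a methylene group that leads on to a methyl ester. C2 has two further neighbours, the ring methylene C6 and the ring oxygen O8. C6 holds only its two hydrogens and joins C2 to C3. C3 is a carbonyl carbon with its own doubly bonded oxygen, and it is also bonded to O8. The ester arm stands one carbon away from C2, and none of its bonds is among those that change. The reactant holds a four-membered ring, a lactone.

As drawn, the step reads `CC[C@@:2]1(CC(=O)OC)[CH2:6][C:3](=O)[O:8]1>>CC[C:2](CC(=O)OC)=[CH2:6].O=[C:3]=[O:8]`.

As drawn, from left to right, this step is a loss of carbon dioxide from a beta-lactone ([2+2] cycloreversion to an alkene).

What must change can be read from the two sides. C6-C3 and C2-O8 break. C6-C2 rises to a double bond, and O8-C3 rises to a double bond. On the right stand two fragments, `[CH2:6]=[C:2](CC)CC(=O)OC` and `O=[C:3]=[O:8]`. The first keeps the ethyl group and the ester arm on C2, with C6 as its methylene end. The second holds C3, O8 and the carbonyl oxygen that C3 has carried all along.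

Which of the two breaking bonds should go ahead? The forecaster reasoned that C2 is a fully substituted carbon able to bear positive charge reasonably well. It reasoned that O8 could carry negative charge in a carboxylate-like fragment. The carbon-oxygen bond C2-O8 should therefore stretch first, and C6-C3 should give way only then. The forecaster pictured zwitterionic character building on that stretch, with C6 then pivoting toward C2.

How many stages should the path have, and where should its top lie? The forecaster expected a single transition state and a single stage with no intermediate. With two bonds breaking and only partial compensation at the transition state, the saddle should lie roughly midway along the path.

How high should that saddle be? The forecaster thought that the ethyl group would help and that the ester would slightly counteract it. The barrier would then lie beneath that of an unsubstituted lactone by no dramatic amount.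

The path itself comes next. Unless something else is named, an energy here is an electronic energy at B3LYP-D3(BJ)/def2-SVP in the gas phase, and a barrier is counted from the minimum at the reactant end of the path. The bond orders are of Wiberg's kind, in the IAO basis and the charges are IAO charges.

Where do the atoms of the ring stand near the start of the stretch in which the bonds change? The two bonds to look at are C6-C3 and C2-O8.

At 1% of the stretch of the path in which the bonds change the electronic energy at B3LYP-D3(BJ)/def2-SVP in the gas phase is 8.1 kcal/mol above the minimum at the reactant end of the path, with C6-C3 at 1.51 Å (bond order 0.94), C2-O8 at 1.67 Å (0.79).

How high is the pass between the lactone and its two fragments? The calculation arrives at a barrier in electronic energy above the minimum at the reactant end of the path at B3LYP-D3(BJ)/def2-SVP in the gas phase that comes to 34.6 kcal/mol. Beside it stands a barrier in electronic energy above the minimum at the reactant end of the path at ωB97M-V/def2-TZVP//B3LYP-D3(BJ)/def2-SVP in the gas phase that comes to 39.8 kcal/mol. The blind forecast of 37.0 kcal/mol for the barrier in electronic energy above the minimum at the reactant end of the path at B3LYP-D3(BJ)/def2-SVP in the gas phase was 2.4 kcal/mol too high.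

Where on the path does the top lie? The transition state lies at 54% of the stretch of the path in which the bonds change. On the position of the saddle, the blind forecast that the transition state would be central holds: judged by how far the bond changes have come, the transition state is central.

Do the two breaking bonds go together, or one after the other? The place to look is the point at which each has gone through the middle of its change. C2-O8 is half changed at 38% of the stretch of the path in which the bonds change. C6-C3 is half changed at 61% of that stretch. At the transition state, C2-O8 is further along than C6-C3. The blind forecast that C2-O8 would change before C6-C3 along the path holds: along the path C6-C3 lags behind C2-O8. The forecast that the path would run in one stage holds: along the path the bonds change in one stage.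

What remains of the two bonds toward the far end of the stretch? The same two distances and their bond orders are the ones to read once more.

At 98% of the stretch of the path in which the bonds change the electronic energy at B3LYP-D3(BJ)/def2-SVP in the gas phase is 10.3 kcal/mol above the minimum at the reactant end of the path, with C6-C3 at 2.25 Å (bond order 0.10), C2-O8 at 2.46 Å (0.01). At 98% of that stretch the path is not yet at its end: the energy there lies 22.7 kcal/mol above the minimum at the product end of the path. The calculation gives a reaction energy in electronic energy between the minima at the two ends of the path at B3LYP-D3(BJ)/def2-SVP in the gas phase that comes to -12.4 kcal/mol.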